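Start with what you can read off the drawing, the groups on and next to the reacting atoms: `CC(C)c1ccc[c:1]([N+:4]#[C-:8])c1>>CC(C)c1ccc[c:1]([C:8]#[N:4])c1`. As drawn, from left to right, this step is a rearrangement of an isocyanide to a nitrile.

What sits at the reacting atoms? Take the left side. C1 is a carbon of a benzene ring, and the isocyano group is bound to it through N4. Each of the two ring neighbours of C1 bears a hydrogen. Where is the other substituent? An isopropyl group stands meta to C1, with one ring carbon bearing hydrogen between the two substituted positions. The ring carries four hydrogens in all, and the isopropyl group is bound to none of the reacting atoms.

Now look at the isocyano group itself. N4 has two neighbours, C1 and C8, and carries a formal positive charge. C8 has N4 as its one neighbour and carries a formal negative charge. A triple bond joins N4 and C8, and that triple bond is drawn on both sides of the reaction.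

Which bonds change? One bond forms, C1-C8, and one bond breaks, C1-N4. The three reacting atoms are C1, N4 and C8. No atom enters or leaves, and the two sides of the reaction are isomers.

What is new on the right? C1 now bears C8, N4 is the end atom of the chain with C8 as its one neighbour, and neither N4 nor C8 carries a formal charge. The group on the ring is now a cyano group, bound through carbon.

Counted from the reactant at its lowest located minimum: electronic energies, gas phase, geometries from B3LYP-D3(BJ)/def2-SVP throughout. The barrier of this step: 42.1 kcal/mol at B3LYP-D3(BJ)/def2-SVP; 39.3 kcal/mol at B3LYP-D3(BJ)/def2-TZVP; the move, -2.8 kcal/mol. The 192 steps of its class computed alike show -2.8 kcal/mol in the median for that change, eight of ten between -3.4 kcal/mol and -2.5 kcal/mol: this step lies inside that span. The barrier at B3LYP-D3(BJ)/def2-SVP with the class's median added came within 0.6 kcal/mol of the barrier at B3LYP-D3(BJ)/def2-TZVP in eight of ten or more of these steps: allow for as much on a next step of the class. For this step the sum is 39.3 kcal/mol and the barrier at B3LYP-D3(BJ)/def2-TZVP 39.3 kcal/mol: 0.0 kcal/mol apart, within the allowance.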